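Student: If somebody sees only the drawn structures of this step, how high a barrier and what kind of saddle point can they name, and how does that sit beside the calculation?

Let us begin with what the forecaster could see. It had the reactant `C/[C:4](C/[C:9](N)=[CH:8]\N)=[CH:5]/[CH3:6]`, the product `C[C:4]1([CH:5]=[CH2:6])C[C:9]1(N)[CH2:8]N`, the list of bonds that change, the level of theory and the medium. It had no energy, no length and no bond order from any calculation.

The drawings themselves say this much. C6 is a methyl carbon and carries H6. C6 is bonded to C5, and C5 is doubly bonded to C4, which bears a methyl group. One methylene carbon ties C4 to C9. C9 bears an amino group and is doubly bonded to C8, which bears the other amino group. Between reactant and product, C6-H6 breaks and C8-H6 forms. C9-C4 forms as well, so a ring of three carbons closes. C6-C5 rises to a double bond, C4-C5 drops to a single bond, and C9-C8 drops to a single bond. The reacting atoms make a ring of six at the saddle point.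

Now the reasoning. The forecaster pictured the step as an intramolecular ene reaction. It reasoned that the two amino groups stabilise the reactant by donating into the double bond between C9 and C8, and that this stabilisation would be gone in the product. The forecaster argued that the cost of closing the small ring would be paid largely at the transition state, since C4 and C9 would have to be close there. For these two reasons the forecaster expected a barrier at the upper end for this kind of chemistry. The forecaster judged that the opening of the small ring would be the better direction in energy, so the forward step should cost energy. From that it inferred that the transition state would come late and look like the product. H6 was therefore expected to sit nearer to C8 than to C6, with C6-H6 stretched.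

Now the geometry of the saddle point. The calculation gives lengths of 1.31 Å for C8-H6 and 2.26 Å for C9-C4 and 1.54 Å for C6-H6 at the transition state. For how far each bond has changed we need a definition: by bond order is meant the Wiberg bond order in the IAO basis, by charge the IAO charge, at B3LYP-D3(BJ)/def2-SVP on the data set's geometries. On the two bonds to H6: C6-H6 has made 62% of its change in bond order at the transition state, and C8-H6 has made 58% of its change in bond order. On the ring-closing bond: C9-C4 has made 24% of its change in bond order. As an average, the three forming and breaking bonds have made 48% of their change in bond order on average.

For the energies a convention is needed: barriers are counted from the reactant as the data set optimised it on its own; unless something else is named they are given in electronic energy, in the gas phase, at B3LYP-D3/TZVP. The RGD1 data set gives the energies, at B3LYP-D3/TZVP; ours, on the set's geometries, are the bond orders and charges, at B3LYP-D3(BJ)/def2-SVP; the set assigned the saddle point to this reaction with a trained classifier, and it reports no path followed from it at a DFT level. For the forward step the calculation gives a 44.9 kcal/mol barrier in electronic energy at B3LYP-D3/TZVP in the gas phase (above the reactant as the data set optimised it on its own). Between the two sides it gives a reaction energy of 15.0 kcal/mol in electronic energy at B3LYP-D3/TZVP in the gas phase (between the molecules of the two sides, each as the data set optimised it on its own). For the way back it gives a reverse barrier in electronic energy at B3LYP-D3/TZVP in the gas phase (above the product as the data set optimised it on its own) that comes to 29.9 kcal/mol.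

Now the verdicts, item by item. On the barrier: the blind forecast of 46.0 kcal/mol for the barrier in electronic energy at B3LYP-D3/TZVP in the gas phase (above the reactant as the data set optimised it on its own) was 1.1 kcal/mol too high, which counts as a hit. On the forming bond to H6: the blind forecast of 1.22 Å for C8-H6 at the transition state was 0.09 Å too short, which counts as a hit. On the breaking bond to H6: the forecast of 1.48 Å for C6-H6 was 0.06 Å too short, which counts as a hit. On the position of the saddle point: the blind forecast that the transition state would be late does not hold: the saddle point is central.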